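Look at the step as drawn: `[CH:6]#[N+:1][CH2-:7].C1C[CH:3]=[C:9](C2OCCO2)C1>>C1C[C@@H:3]2[CH2:7][N:1]=[CH:6][C@:9]2(C2OCCO2)C1`. Start with the left-hand partner. N1 stands in the middle of a chain of three atoms and carries the formal positive charge. C6 on one side has one hydrogen and a triple bond to N1. C7 on the other side is a methylene end with the formal negative charge. Now the other partner. C3 and C9 share a double bond; C3 has one hydrogen, while C9 has none and carries a ring as its substituent. That substituent has five members, two of them oxygen atoms. The ring that holds the double bond also has five members, all carbon.

What has to change? C6-C9 forms, C7-C3 forms, C6-N1 drops to a double bond, and C9-C3 drops to a single bond. The product has a new five-membered ring with nitrogen in it, fused to the old carbon ring. As drawn, from left to right, this step is a 1,3-dipolar cycloaddition of a nitrile ylide to an alkene.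

How high is the barrier to this step, and what does that number mean? You need a convention before any energy: unless something else is named, an energy here is an electronic energy at ωB97M-V/def2-TZVP on geometries from B3LYP-D3(BJ)/def2-SVP in the gas phase and a barrier is counted from the separated molecules. The calculation gives the step a barrier of 7.4 kcal/mol above the separated molecules, in electronic energy at ωB97M-V/def2-TZVP//B3LYP-D3(BJ)/def2-SVP in the gas phase.

Is that the only way to quote it? The two partners also meet in a complex, and that minimum is a starting point of its own. Start there, and you get a barrier of 12.3 kcal/mol above the complex of the two partners, in electronic energy at ωB97M-V/def2-TZVP//B3LYP-D3(BJ)/def2-SVP in the gas phase.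

How far apart do the two zeros lie on the level that supplied the geometries? Here is the answer: counted from the complex of the two partners the barrier in electronic energy at B3LYP-D3(BJ)/def2-SVP in the gas phase is 7.5 kcal/mol higher than counted from the separated molecules. The depth of the complex is no sharp number here: in a double-zeta basis close partners borrow each other's basis functions, and that lowers both the complex and the transition state by a few kcal/mol against the separated molecules.

Now keep the geometries and change the method. What does each level give? Side by side, the barrier in electronic energy above the separated molecules in the gas phase, always with the saddle point and the minima on both sides as optimised at B3LYP-D3(BJ)/def2-SVP, comes to 4.2 kcal/mol at B3LYP-D3(BJ)/def2-SVP, 7.7 kcal/mol at M06-2X/def2-TZVP, 9.2 kcal/mol at ωB97X-D/def2-TZVP and 7.4 kcal/mol at ωB97M-V/def2-TZVP.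

And what is the shift against the geometry's own level? For one method, going from B3LYP-D3(BJ)/def2-SVP to M06-2X/def2-TZVP//B3LYP-D3(BJ)/def2-SVP, in electronic energy in the gas phase, raises the barrier, counted from the separated molecules, by 3.5 kcal/mol. For another, going from B3LYP-D3(BJ)/def2-SVP to ωB97X-D/def2-TZVP//B3LYP-D3(BJ)/def2-SVP, in electronic energy in the gas phase, raises the barrier, counted from the separated molecules, by 5.0 kcal/mol.

Where does the step lead? The path ends on a -65.1 kcal/mol reaction energy between the minima at the two ends of the path, in electronic energy at B3LYP-D3(BJ)/def2-SVP in the gas phase. The calculation also returns a -73.5 kcal/mol reaction energy between the minima at the two ends of the path, in electronic energy at ωB97M-V/def2-TZVP//B3LYP-D3(BJ)/def2-SVP in the gas phase.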